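One new bond has to be made in `[O-][N+:7]([O-])=[C:3]1CCCC1.CC[CH:2]=[O:1]>>CC[C@@H:2]([C:3]1([N+:7](=O)[O-])CCCC1)[O-:1]`: C3-C2 forms. Nothing in the drawing breaks outright. C3-N7 drops to a single bond, and C2-O1 drops to a single bond as well, while one bond from N7 to oxygen rises to a double bond. On the left, C3 is doubly bonded to N7, which carries two negatively charged oxygens; on the right, C3 has four single bonds and O1 bears the negative charge. The five-membered ring stays whole from left to right. As drawn, from left to right, this step is an addition of a nitronate to an aldehyde, the carbon-carbon step of the Henry reaction.

How high is the climb to the saddle point of this step? What becomes of that height when the kind of energy changes, and what when the level of theory changes? And where does the step end?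

For all that comes next, the level is ωB97M-V/def2-TZVP//B3LYP-D3(BJ)/ma-def2-SVP (with p functions on hydrogen) in a conductor-like polarizable continuum model of dimethyl sulfoxide, the energies are given in electronic energy and a barrier is counted from the separated molecules, unless something else is named; the geometries were optimised in that medium too. The bare climb to the saddle point comes out as a barrier of 4.0 kcal/mol at ωB97M-V/def2-TZVP//B3LYP-D3(BJ)/ma-def2-SVP (with p functions on hydrogen) in a conductor-like polarizable continuum model of dimethyl sulfoxide, in electronic energy, above the separated molecules.

Now the kinds of energy, one at a time. Zero-point energy is the first thing to bring in. With it, the calculation arrives at a barrier of 6.1 kcal/mol at ωB97M-V/def2-TZVP//B3LYP-D3(BJ)/ma-def2-SVP (with p functions on hydrogen) in a conductor-like polarizable continuum model of dimethyl sulfoxide, in electronic energy with zero-point energy, above the separated molecules. Enthalpy is the next kind, and there the saddle point has a barrier of 5.5 kcal/mol at ωB97M-V/def2-TZVP//B3LYP-D3(BJ)/ma-def2-SVP (with p functions on hydrogen) in a conductor-like polarizable continuum model of dimethyl sulfoxide, in enthalpy, above the separated molecules. Free energy comes then, in its harmonic form, and the step shows a barrier of 18.7 kcal/mol at ωB97M-V/def2-TZVP//B3LYP-D3(BJ)/ma-def2-SVP (with p functions on hydrogen) in a conductor-like polarizable continuum model of dimethyl sulfoxide, in free energy (harmonic, 1 atm), above the separated molecules.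

The treatment of low modes after Grimme places the entropy of each vibration between that of a harmonic oscillator and that of a free rotor, nearer the rotor the softer the vibration, and it leaves zero-point energy and enthalpy harmonic. With those low modes the same saddle point has a barrier of 19.2 kcal/mol at ωB97M-V/def2-TZVP//B3LYP-D3(BJ)/ma-def2-SVP (with p functions on hydrogen) in a conductor-like polarizable continuum model of dimethyl sulfoxide, in free energy (low modes after Grimme, 1 atm), above the separated molecules.

The standard state comes next. The harmonic treatment then carries a barrier of 16.8 kcal/mol at ωB97M-V/def2-TZVP//B3LYP-D3(BJ)/ma-def2-SVP (with p functions on hydrogen) in a conductor-like polarizable continuum model of dimethyl sulfoxide, in free energy (harmonic, 1 M), above the separated molecules. The low-mode treatment carries a barrier of 17.3 kcal/mol at ωB97M-V/def2-TZVP//B3LYP-D3(BJ)/ma-def2-SVP (with p functions on hydrogen) in a conductor-like polarizable continuum model of dimethyl sulfoxide, in free energy (low modes after Grimme, 1 M), above the separated molecules.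

The level of theory is the last thing varied here. Back in electronic energy, level after level on the same structures (the saddle point and the minima on both sides, from B3LYP-D3(BJ)/ma-def2-SVP (with p functions on hydrogen)), the barrier in electronic energy above the separated molecules in a conductor-like polarizable continuum model of dimethyl sulfoxide reads 4.2 kcal/mol at B3LYP-D3(BJ)/ma-def2-SVP (with p functions on hydrogen), 4.3 kcal/mol at B3LYP-D3(BJ)/def2-TZVP, 4.7 kcal/mol at M06-2X/def2-TZVP, 5.4 kcal/mol at ωB97X-D/def2-TZVP and 4.0 kcal/mol at ωB97M-V/def2-TZVP.

That leaves the other end of the path. The path closes with a 7.1 kcal/mol reaction energy at B3LYP-D3(BJ)/ma-def2-SVP (with p functions on hydrogen) in a conductor-like polarizable continuum model of dimethyl sulfoxide, in electronic energy, between the minima at the two ends of the path. The step has a 4.1 kcal/mol reaction energy at ωB97M-V/def2-TZVP//B3LYP-D3(BJ)/ma-def2-SVP (with p functions on hydrogen) in a conductor-like polarizable continuum model of dimethyl sulfoxide, in electronic energy, between the minima at the two ends of the path.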